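`N=[C:2](N)[NH2:9].C/[N:7]=[CH:8]\C`

Which bonds among C2, N9, N7 and C8 have to be made and broken in `N=[C:2](N)[NH2:9].C/[N:7]=[CH:8]\C>>[H]/N=[C:2](\N)[CH:8](C)[N:7](C)[NH2:9]`? A carbon-carbon bond forms, a nitrogen-nitrogen bond forms, a carbon-nitrogen bond breaks and a carbon-nitrogen double bond becomes a single bond: this pattern the step shares with the other members of its class, steps that start from two molecules, all from a public data set, all recomputed alike. In the steps of one class the same bonds change and the same ones share an atom; the members have at most 10 non-hydrogen atoms. You have two molecules to read here. The one on the left is guanidine: one carbon, C2, that carries three nitrogens, namely an imine nitrogen on a double bond, an amino group, and N9, the amino nitrogen that this step takes away. The one on the right is an imine: C8 carries a methyl group and one hydrogen, N7 carries a methyl group, and a double bond joins the two. What does each atom do? C2 and C8 are the two ends of the new carbon-carbon bond, so C8-C2 forms. N9 goes over to N7, so N7-N9 forms and C2-N9 breaks. C8-N7 drops to a single bond. And the shape of the saddle point? There the reacting atoms form a ring of four atoms. In the product, C2 bears C8 in the place of N9; C8 bears C2, N7, its methyl group and its hydrogen; N7 bears C8, N9 and its methyl group, and N9 is now an amino group on N7. Both barriers are electronic energies in the gas phase, counted from the separated molecules, on geometries from B3LYP-D3(BJ)/def2-SVP. Between B3LYP/def2-SVP and B3LYP-D3(BJ)/def2-SVP this step's barrier moves by -7.2 kcal/mol: from 85.4 kcal/mol to 78.2 kcal/mol. Over 44 steps of the class, computed alike, that change has a median of -6.6 kcal/mol; its middle eight tenths run from -7.7 kcal/mol to -5.5 kcal/mol: this step lies inside that span. Take the barrier at B3LYP/def2-SVP of a next step computed alike and add the median of its class; the barrier at B3LYP-D3(BJ)/def2-SVP should lie within 1.1 kcal/mol of that: in the class itself that held for eight of ten or more of the steps. This step's own two misses: 7.2 kcal/mol with nothing added, 0.6 kcal/mol with the median added (78.8 kcal/mol against 78.2 kcal/mol); the second is within the allowance. The 44 steps counted include this step.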